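Notes to self on one substitution step, `CC[S-:2].C1CC[CH:4]([Br:5])CC1>>CC[S:2][CH:4]1CCCCC1.[Br-:5]`. Start with what sits around the reacting atoms. S2 is the charged sulfur of `CC[S-:2]` and carries an ethyl group. C4 is a ring carbon of `[Br:5][CH:4]1CCCCC1`: it bears Br5, one hydrogen and two ring methylene neighbours, and the ring has six members. S2-C4 forms and C4-Br5 breaks, giving `CCSC1CCCCC1` and `[Br-]`.

What would one expect from the drawing alone? The forecaster reasoned that a soft, polarizable sulfur anion should be a reactive nucleophile, and that bromide should leave readily. The forecaster argued that a secondary carbon should be harder to reach from the rear than a primary one. It reasoned that flattening C4 inside the ring would add a torsional cost, and that the ring conformation would cost something as well. Weighing these, the forecaster expected a barrier set by the ring carbon as much as by the good partners. For the reaction energy, the forecaster assumed that the bond made and the bond lost would be of like strength. The forecaster concluded that the anions should decide the balance, with bromide expected to be the more stable anion and the step expected to release energy without doing so dramatically.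

Now the convention, said once: energies are given in electronic energy at ωB97M-V/def2-TZVP//B3LYP-D3(BJ)/ma-def2-SVP (with p functions on hydrogen) in a conductor-like polarizable continuum model of acetonitrile, unless something else is named, and a barrier is counted from the separated molecules; the geometries were optimised in that medium too. For the climb to the saddle point the calculation finds a barrier in electronic energy above the separated molecules at ωB97M-V/def2-TZVP//B3LYP-D3(BJ)/ma-def2-SVP (with p functions on hydrogen) in a conductor-like polarizable continuum model of acetonitrile that comes to 14.0 kcal/mol. The blind forecast of 21.0 kcal/mol for the barrier in electronic energy above the separated molecules at ωB97M-V/def2-TZVP//B3LYP-D3(BJ)/ma-def2-SVP (with p functions on hydrogen) in a conductor-like polarizable continuum model of acetonitrile was 7.0 kcal/mol too high. On the balance between the two sides, the blind forecast of -14.0 kcal/mol for the reaction energy in electronic energy between the separate, relaxed molecules of the two sides at ωB97M-V/def2-TZVP//B3LYP-D3(BJ)/ma-def2-SVP (with p functions on hydrogen) in a conductor-like polarizable continuum model of acetonitrile was 24.0 kcal/mol too high.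

Next, the kind of energy. With the vibrational ground level added, going from electronic energy to electronic energy with zero-point energy at B3LYP-D3(BJ)/ma-def2-SVP (with p functions on hydrogen) in a conductor-like polarizable continuum model of acetonitrile moves the barrier, counted from the separated molecules, by 0.7 kcal/mol, which counts as about the same. One step on, going from electronic energy to enthalpy at B3LYP-D3(BJ)/ma-def2-SVP (with p functions on hydrogen) in a conductor-like polarizable continuum model of acetonitrile moves the barrier, counted from the separated molecules, by 0.2 kcal/mol, which counts as about the same. The free energy of activation is the free-energy gap between the saddle point and its starting point, the quantity that enters the rate constant. At the gas standard state, going from electronic energy to free energy (harmonic, 1 atm) at B3LYP-D3(BJ)/ma-def2-SVP (with p functions on hydrogen) in a conductor-like polarizable continuum model of acetonitrile raises the barrier, counted from the separated molecules, by 9.4 kcal/mol. Treating the low modes differently gives a barrier in free energy (low modes after Grimme, 1 atm) above the separated molecules at ωB97M-V/def2-TZVP//B3LYP-D3(BJ)/ma-def2-SVP (with p functions on hydrogen) in a conductor-like polarizable continuum model of acetonitrile that comes to 24.8 kcal/mol. Changing the standard state of the harmonic value leaves a barrier in free energy (harmonic, 1 M) above the separated molecules at ωB97M-V/def2-TZVP//B3LYP-D3(BJ)/ma-def2-SVP (with p functions on hydrogen) in a conductor-like polarizable continuum model of acetonitrile that comes to 21.5 kcal/mol.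

Last, the same geometries at other levels: the barrier in electronic energy above the separated molecules in a conductor-like polarizable continuum model of acetonitrile, always with the saddle point and the minima on both sides as optimised at B3LYP-D3(BJ)/ma-def2-SVP (with p functions on hydrogen), comes to 9.0 kcal/mol at B3LYP-D3(BJ)/ma-def2-SVP (with p functions on hydrogen), 14.3 kcal/mol at M06-2X/def2-TZVP, 12.4 kcal/mol at PBE0-D3(BJ)/def2-TZVP, 15.0 kcal/mol at ωB97X-D/def2-TZVP and 14.0 kcal/mol at ωB97M-V/def2-TZVP.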